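Let us put the reaction on the board as drawn: `N[CH:1]=O.O[OH:8]>>[H][H].N[C:1](=O)[O:8]O`.

The forecaster pictured four atoms in one cyclic arrangement, with both hydrogens bridging two centres. It reasoned that overlap would be poor in such an arrangement. It expected the barrier above the complex to lie beyond the range of ordinary polar additions. The forecaster judged that the step would be roughly balanced, with C1-H1 and O8-H8 traded for a very strong H1-H8 and a moderately weak C1-O8. The forecaster reasoned that a balanced step should place the transition state midway along the path. It expected C1-O8 to be stretched past a normal single bond at that point. It expected H1-H8 to be substantially formed and still elongated.

Now we go back to the drawing and read it slowly. C1 carries the amino nitrogen, the carbonyl oxygen and H1. O8 carries H8 and the other peroxide oxygen. Two bonds break, C1-H1 and O8-H8. Two bonds form, H1-H8 and C1-O8. The ring at the transition state has four atoms, and it runs C1, H1, H8, O8 and back to C1. Partner A is `N[CH:1]=O`, which bears C1 and H1, and partner B is `O[OH:8]`, which bears H8 and O8.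

What does the path look like? In the calculation, the path runs in one stage, and along the path C1-O8 and H1-H8 change together.

We take the two bonds that must break, and the calculation opens with C1-H1 measuring 1.11 Å at the reactant end of the path and O8-H8 measuring 0.97 Å. The saddle point has C1-H1 measuring 1.57 Å at the transition state and O8-H8 measuring 1.28 Å.

Now the bond between the two hydrogens. Its destination is H1-H8 measuring 0.76 Å at the product end of the path. The saddle point shows H1-H8 measuring 0.99 Å at the transition state. The forecast of 1.00 Å for H1-H8 is 0.01 Å longer than the calculated value and counts as a hit.

C1-O8 is the other new bond. In the product we see C1-O8 measuring 1.36 Å at the product end of the path. At the saddle point the optimised structure has C1-O8 measuring 1.75 Å at the transition state. The forecast of 1.85 Å for C1-O8 is 0.10 Å longer than the calculated value and counts as a hit.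

Lengths are one measure, and we also want bond orders and charges on the board. By bond order is meant the Wiberg bond order in the IAO basis, by charge the IAO charge, at B3LYP-D3(BJ)/def2-SVP. We write the two breaking bonds side by side. The bond order of C1-H1 at the transition state, 0.33, and that of O8-H8, 0.36, are about the same. The two forming bonds go underneath. The bond order of H1-H8 at the transition state, 0.40, is smaller than that of C1-O8, 0.51.

Next we ask how each bond stands against its own starting point and destination. C1-H1 has covered 64% of the way to its product bond order at the transition state, and O8-H8 has covered 58% of the way to its product bond order. H1-H8 has covered 41% of the way to its product bond order, and C1-O8 has covered 50% of the way to its product bond order. At the transition state, C1-H1 is further along than H1-H8. On average the four forming and breaking bonds stand at 53% of their change in bond order at the transition state. The blind forecast that the transition state would be central holds: this is a central transition state.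

We turn to the charges on the two hydrogens, the atoms that meet in the ring. For the hydrogen on carbon the calculation has 0.10 e on H1 at the reactant end of the path and -0.12 e on H1 at the transition state. For the hydrogen on oxygen we write 0.36 e on H8 at the reactant end of the path and 0.24 e on H8 at the transition state. Looking at each molecule as a whole, partner A has given up 0.05 e of charge at the transition state, and partner B has taken up 0.05 e of charge at the transition state.

We have left the energy for the end of the board. What follows is electronic energy at ωB97M-V/def2-TZVP on geometries from B3LYP-D3(BJ)/def2-SVP in the gas phase wherever nothing else is named, with each barrier counted from the complex of the two partners.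

What does each partner pay to take up its shape at the saddle point? The electronic distortion energy of partner B at B3LYP-D3(BJ)/def2-SVP in the gas phase, 32.0 kcal/mol, is smaller than that of partner A, 44.2 kcal/mol. One more term completes the balance. The 44.2 kcal/mol of electronic energy to distort partner A, the 32.0 kcal/mol of electronic energy to distort partner B and the electronic interaction energy of -14.4 kcal/mol between them add up to the barrier of 61.8 kcal/mol in electronic energy above the separated molecules at B3LYP-D3(BJ)/def2-SVP in the gas phase.

The overall step carries a reaction energy in electronic energy between the minima at the two ends of the path at ωB97M-V/def2-TZVP//B3LYP-D3(BJ)/def2-SVP in the gas phase that comes to 9.0 kcal/mol.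

Now the climb from the complex itself, the figure we have been waiting for. Next on the board comes an 83.6 kcal/mol barrier in electronic energy above the complex of the two partners at M06-2X/def2-TZVP//B3LYP-D3(BJ)/def2-SVP in the gas phase. Our reference value is an 81.5 kcal/mol barrier in electronic energy above the complex of the two partners at ωB97M-V/def2-TZVP//B3LYP-D3(BJ)/def2-SVP in the gas phase. The blind forecast of 63.0 kcal/mol for the barrier in electronic energy above the complex of the two partners at ωB97M-V/def2-TZVP//B3LYP-D3(BJ)/def2-SVP in the gas phase lies 18.5 kcal/mol under the calculated value.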